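`C[C:3]#[CH:1].C[S:6][OH:5]>>C/[CH:3]=[CH:1]/[S@:6](C)=[O:5]`

`C[C:3]#[CH:1].C1CC1[S:6][OH:5]>>C/[CH:3]=[CH:1]/[S@:6](C1CC1)=[O:5]`

The two reactions shown share their class: either one, taken from left to right as drawn, is a syn addition of a sulfenic acid to an alkyne over five centres, giving the vinyl sulfoxide.

A single group separates the two structures: S6 carries a methyl group in the methyl member and a cyclopropyl group in the cyclopropyl member. On both sides of each reaction that group sits directly on S6, an atom whose bonds change. Two molecules stand on the left-hand side: the alkyne, with its terminal carbon C1 and its inner carbon C3, and the sulfenic acid, in which S6 is bonded to O5 and O5 to H5. One molecule stands on the right-hand side, the vinyl sulfoxide. It has two bonds that the left-hand side lacks, C1-S6 and C3-H5, and O5-H5 is gone. The triple bond C3-C1 is drawn there as a double bond, and the sulfur-oxygen bond, single on the left, is drawn double.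

Both reaction energies are defined alike: the difference between the separate, relaxed molecules of the two sides, with the left-hand side subtracted; gas phase and electronic energy are common to the four reaction energies; at neither level is a structure relaxed again: reactants and products stand as optimised at B3LYP-D3(BJ)/def2-SVP; lower means further towards the negative; at 1.0 kcal/mol or less apart, two reaction energies are too close to call. At B3LYP-D3(BJ)/def2-SVP the reaction energy of the methyl member is -24.7 kcal/mol and that of the cyclopropyl member -26.3 kcal/mol: a difference of 1.6 kcal/mol, and the cyclopropyl member lies lower. The methyl member has a reaction energy of -31.4 kcal/mol at B3LYP-D3(BJ)/def2-TZVP, the cyclopropyl member one of -30.7 kcal/mol, 0.7 kcal/mol from each other: no lower member is named. The difference, the cyclopropyl member's reaction energy less the methyl member's, is itself a reaction energy: that of a formal exchange, the cyclopropyl member's reaction run forwards and the methyl member's run backwards. The step from B3LYP-D3(BJ)/def2-SVP to B3LYP-D3(BJ)/def2-TZVP changes the reaction energy of the methyl member by -6.7 kcal/mol and that of the cyclopropyl member by -4.4 kcal/mol; that takes the difference from -1.6 kcal/mol to +0.7 kcal/mol: a change of 2.3 kcal/mol. For 279 counted pairs from 200 reactions of the class, this change of level shifts a reaction energy by 5.9 kcal/mol and the difference within a pair by 0.5 kcal/mol, median sizes; in eight pairs out of ten the difference changes by at most 1.2 kcal/mol; for the 191 pairs that can be ranked at B3LYP-D3(BJ)/def2-SVP, the ranking at B3LYP-D3(BJ)/def2-TZVP is the same in 155, reversed in none and too close to call in 36; this pair is one of the pairs counted for the class. For one more pair from the class, estimate the difference at B3LYP-D3(BJ)/def2-TZVP by the one at B3LYP-D3(BJ)/def2-SVP; eight times out of ten the two lie within 1.2 kcal/mol; of the 191 ranked pairs the ranking survives in 155; a difference changes by 0.5 kcal/mol in the median, a reaction energy on its own shifts by 5.9 kcal/mol: at least twice as much; the accuracy of either level is not what these counts test. Held against that rule, this pair's difference changes by 2.3 kcal/mol, outside the rule's 1.2 kcal/mol; at B3LYP-D3(BJ)/def2-SVP the lower reaction energy belongs to the cyclopropyl member; at B3LYP-D3(BJ)/def2-TZVP the call is too close.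

How often such an estimate holds was counted on some computed cases of the class; for further cases it may hold less often.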